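The bonds to be made and broken in `C[C@@H:3]1[CH:4]=[C:1](c2ccc(C#N)cc2)[CH2:2][S:6]1(=O)=O>>C/[CH:3]=[CH:4]\[C:1](c1ccc(C#N)cc1)=[CH2:2].O=[S:6]=O` all lie among the labelled atoms S6, C2, C1, C4 and C3. The reactant is a cyclic sulfone: a five-membered ring of four carbons and one sulfur, with two oxygens double-bonded to the sulfur and one carbon-carbon double bond in the ring. S6 is bonded to C2, a methylene carbon, and to C3, a stereogenic carbon that bears a methyl group and a hydrogen. C4 carries a hydrogen and is double-bonded to C1. C1 bears a phenyl ring with a cyano group opposite its point of attachment, and it is single-bonded to C2. In the reaction, C3-S6 and C2-S6 break, and S6 leaves with its two oxygens as sulfur dioxide. No bond forms between atoms that were apart. The carbon fragment left behind is an open-chain diene. C3-C4 rises to a double bond, drawn in the (Z) form with the methyl group and C1 on one side. C1-C2 rises to a double bond, with C2 now a terminal methylene. C4-C1 drops to a single bond. For this reaction's class there is a card (a summary in numbers, counted over reactions of one class), made from 35 reactions that we computed ourselves; as drawn, each is a cheletropic loss of sulfur dioxide from a 3-sulfolene to a diene; all of them start from a 3-sulfolene with a methyl group on a saturated ring carbon and a group on a double-bond carbon; for each the path counted is the one that forms the new stereogenic double bond in the (Z) form. From member to member of the card the group on the double-bond carbon farther from the methyl group changes; as drawn they differ in nothing else. All energies here are electronic, at ωB97M-V/def2-TZVP//B3LYP-D3(BJ)/def2-SVP in the gas phase, and a barrier is measured from the minimum at the reactant end of the path. Eight of ten barriers of the card lie between 36.5 kcal/mol and 39.0 kcal/mol; the median is 37.7 kcal/mol. As an estimate for a member left out, the median of the others has a mean absolute error of 0.9 kcal/mol; for 94% of the members it lies within two kcal/mol. This reaction's own estimate, made without it, is 37.7 kcal/mol. This reaction's calculated barrier is 37.1 kcal/mol. The range of eight in ten of the card's barriers has this one inside it. By 0.6 kcal/mol the estimate is too high: a miss smaller than the card's mean error, 0.9 kcal/mol. For the two breaking bonds the card keeps two counts: one of the shorter and one of the longer in each reaction; at the saddle point, in eight of ten of the card's reactions the shorter breaking bond (C2-S6 here) measures between 2.16 Å and 2.30 Å; the card's estimate is 2.24 Å, the calculated length 2.18 Å; in eight of ten of the card's reactions the longer breaking bond (C3-S6 here) measures between 2.42 Å and 2.52 Å; the card's estimate is 2.46 Å, the calculated length 2.51 Å.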